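Look first at what sits around the reacting atoms. In `N#CC[N:3]=[N+:9]=[N-:8]` the nitrogen N3 carries a methylene group that leads on to a cyano group, and N8 is the free end of the azide. In `[CH:2]#[C:6]SC` the carbon C6 carries a methylthio group, and C2 carries only a hydrogen. What has to happen? N3-C2 forms and N8-C6 forms, and the product `CSc1cn(CC#N)nn1` holds a ring of five atoms.

How would you judge the energies from the drawing alone? The forecaster reasoned that both new bonds close in a single transition state. It reasoned that the cyanomethyl group pulls electron density from the azide, while the methylthio group should feed electron density into the alkyne. The forecaster concluded that this pairing should put the barrier slightly below the usual range for thermal additions of azides to alkynes. For the reaction energy the forecaster expected a strongly negative value, since it thought that two pi bonds are traded for two sigma bonds. It reasoned that the two groups should change that value hardly at all.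

Now you need a convention: the level is ωB97M-V/def2-TZVP//B3LYP-D3(BJ)/def2-SVP in the gas phase and the energies are given in electronic energy, unless something else is named; a barrier is counted from the separated molecules. For this saddle point the calculation finds a barrier of 17.8 kcal/mol in electronic energy above the separated molecules at ωB97M-V/def2-TZVP//B3LYP-D3(BJ)/def2-SVP in the gas phase. On the height of the climb, the blind forecast of 24.0 kcal/mol for the barrier in electronic energy above the separated molecules at ωB97M-V/def2-TZVP//B3LYP-D3(BJ)/def2-SVP in the gas phase came out 6.2 kcal/mol too high. The other side of the step has a -72.8 kcal/mol reaction energy in electronic energy between the separate, relaxed molecules of the two sides at ωB97M-V/def2-TZVP//B3LYP-D3(BJ)/def2-SVP in the gas phase. The blind forecast of -59.0 kcal/mol for the reaction energy in electronic energy between the separate, relaxed molecules of the two sides at ωB97M-V/def2-TZVP//B3LYP-D3(BJ)/def2-SVP in the gas phase came out 13.8 kcal/mol too high.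

Is that the only barrier you can quote? Walk through the kinds of energy. With vibrations at rest included you get a barrier of 18.4 kcal/mol in electronic energy with zero-point energy above the separated molecules at ωB97M-V/def2-TZVP//B3LYP-D3(BJ)/def2-SVP in the gas phase. Next comes a barrier of 18.1 kcal/mol in enthalpy above the separated molecules at ωB97M-V/def2-TZVP//B3LYP-D3(BJ)/def2-SVP in the gas phase. The free energy of activation is the free energy of the saddle point minus that of the starting molecules, thermal and entropic terms included. Here it comes out as a barrier of 30.4 kcal/mol in free energy (harmonic, 1 atm) above the separated molecules at ωB97M-V/def2-TZVP//B3LYP-D3(BJ)/def2-SVP in the gas phase. Treat the soft vibrations differently and you have a barrier of 31.2 kcal/mol in free energy (low modes after Grimme, 1 atm) above the separated molecules at ωB97M-V/def2-TZVP//B3LYP-D3(BJ)/def2-SVP in the gas phase. Change the standard state as well and you read a barrier of 29.3 kcal/mol in free energy (low modes after Grimme, 1 M) above the separated molecules at ωB97M-V/def2-TZVP//B3LYP-D3(BJ)/def2-SVP in the gas phase.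

What do other levels say for the same geometries? Side by side, with the saddle point and the minima on both sides kept as optimised at B3LYP-D3(BJ)/def2-SVP, the barrier in electronic energy above the separated molecules in the gas phase comes to 12.4 kcal/mol at B3LYP-D3(BJ)/def2-SVP, 11.3 kcal/mol at B3LYP-D3(BJ)/6-31G(d), 15.8 kcal/mol at B3LYP-D3(BJ)/def2-TZVP, 20.3 kcal/mol at ωB97X-D/def2-TZVP and 17.8 kcal/mol at ωB97M-V/def2-TZVP. And a surrounding medium? In the first model, going from the gas phase to a conductor-like polarizable continuum model of acetonitrile at B3LYP-D3(BJ)/def2-SVP, in electronic energy, raises the barrier, counted from the separated molecules, by 1.2 kcal/mol. In a second model, going from the gas phase to the SMD (solvation model based on density) continuum model of toluene at B3LYP-D3(BJ)/def2-SVP, in electronic energy, moves the barrier, counted from the separated molecules, by 0.8 kcal/mol, which counts as about the same.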